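Question: for the step `c1ccc(C[n:5]2[n:1][n:8][c:7](-c3ccccc3)[n:2]2)cc1>>c1ccc(C[N-:5][N+:2]#[C:7]c2ccccc2)cc1.[N:1]#[N:8]`, at what point of the path between reactant and products does the saddle point lie, and what place does that give it among the steps of its class?

No new bond between two atoms has to be made; two bonds have to be broken, C7-N8 and N5-N1, and both belong to the ring. C7-N2 and N1-N8 stand on both sides of the arrow, and on the right each is drawn as a triple bond. As drawn, from left to right, this step is a loss of dinitrogen from a 2,5-disubstituted tetrazole to a nitrile imine.

The reactant holds one five-membered ring of four nitrogen atoms and one carbon atom, and two phenyl rings outside it. Read around the tetrazole ring, the sequence is N5, N1, N8, C7, N2 and back to N5. C7 is the one ring carbon, and it bears a phenyl group directly. N5 bears a benzyl group, joined through its methylene carbon, and has N1 and N2 as its ring neighbours. N2 stands between C7 and N5 and bears no substituent. N1 and N8 bear none either, and they form the neighbouring pair of atoms that leaves the ring. Breaking C7-N8 and N5-N1 takes exactly that pair out as one molecule, dinitrogen. What remains is an open chain of three atoms, N5, N2 and C7, with the benzyl group at one end and the phenyl group at the other. As drawn, N5 carries a formal negative charge, N2 a formal positive charge, and C7 none. The two charges sit on adjacent atoms, and the nitrile imine is neutral as a whole. The reactant is drawn with no formal charges. Each breaking bond joins one atom of the leaving pair, N1 or N8, to one atom of the chain, N5 or C7. The substituents stay where they are: the phenyl group on C7, the benzyl group on N5. The two bonds to watch along the path are C7-N8 and N5-N1.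

At B3LYP-D3(BJ)/def2-SVP in the gas phase: electronic energies, counted from the minimum at the reactant end of the path; a bond's progress is the share made of its change in Wiberg bond order between the path's two ends. The barrier comes to 42.9 kcal/mol, the reaction energy to +22.1 kcal/mol. The saddle point in numbers: C7-N8 1.83 Å (bond order 0.50) and N5-N1 2.14 Å (bond order 0.35). 68%: so far, on the mean, the two breaking bonds have come at the saddle point; over 74 steps of the class, computed alike, the median is 68%, and the middle eight tenths run from 67% to 71%: this step lies at that median. Halved at the median of their reaction energies, +20.4 kcal/mol, these steps show a median of 68% at the saddle points of the less uphill half and of 69% in the other half: within a point of each other: in this class the two halves do not part; this step is of the more uphill half. The 87 classes computed alike, cut in three by their median reaction energies: in the most downhill third (-107.9 kcal/mol to -31.5 kcal/mol) the classes' saddle points lie at a median of 27%, in the middle third at 39%, in the third at the uphill end (-9.5 kcal/mol to +39.7 kcal/mol) at 51%; this step's class, at +20.4 kcal/mol, is of the last third; for related steps textbooks know this direction, the more downhill the earlier the saddle point, as the Hammond postulate. Within 3 points of the median of this step's class: there lie eight of ten or more of its steps, and so much a next step of the class has to allow for.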